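`C[N:9]([NH:1]O)[CH:3](C)[CH:6]=O`

The ring to keep in view is the one the reacting atoms form at the saddle point: four atoms, N1, N9, C3 and C6. The step as drawn is `C[N:9]([NH:1]O)[CH:3](C)[CH:6]=O>>C/[N:9]=[CH:3]\C.O=[CH:6][NH:1]O`.

Reading the reactant, `C[CH:3]([CH:6]=O)[N:9](C)[NH:1]O`, atom by atom: N9 carries a methyl group and is bonded to both N1 and C3. N1 has a hydrogen and a hydroxyl group. C3 has a methyl group, a hydrogen and the aldehyde carbon C6. The two products are `C/C=N\C` and `O=CNO`.

Comparing the two sides, bond by bond: N1-C6 forms. C3-C6 breaks. N9-N1 breaks. C3-N9 rises to a double bond. So one molecule comes apart into two. C6 keeps its oxygen and its hydrogen and ends up bonded to N1, which keeps its own hydrogen and hydroxyl group.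

The saddle point and the minima on both sides were optimised at B3LYP-D3(BJ)/def2-SVP in the gas phase. Every other level below is a single point on those geometries.

Open questions for these notes: how high is this saddle point above the reactant end? What is the reaction energy? And how far do those numbers differ from one level to the next?

Barriers are counted from the minimum at the reactant end of the path; unless something else is named they are given in electronic energy, in the gas phase, at B3LYP-D3(BJ)/def2-SVP. The calculation gives a barrier of 55.8 kcal/mol in electronic energy above the minimum at the reactant end of the path at B3LYP-D3(BJ)/def2-SVP in the gas phase. For the two ends of the step, it delivers a -19.6 kcal/mol reaction energy in electronic energy between the minima at the two ends of the path at B3LYP-D3(BJ)/def2-SVP in the gas phase.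

Now the single points, one level after another. The first carries the same name minus the dispersion term, and there the step has a barrier of 56.0 kcal/mol in electronic energy above the minimum at the reactant end of the path at B3LYP/def2-SVP//B3LYP-D3(BJ)/def2-SVP in the gas phase. Beside that barrier stands a -23.1 kcal/mol reaction energy in electronic energy between the minima at the two ends of the path at B3LYP/def2-SVP//B3LYP-D3(BJ)/def2-SVP in the gas phase. For the dispersion term itself, at B3LYP-D3(BJ)/def2-SVP, in electronic energy, the D3(BJ) dispersion term moves the barrier, counted from the minimum at the reactant end of the path, by 0.2 kcal/mol, which counts as about the same.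

Next come two levels that share a basis set, each differing from the geometry's level in both functional and basis set. The first of the two gives the step a barrier of 63.9 kcal/mol in electronic energy above the minimum at the reactant end of the path at M06-2X/def2-TZVP//B3LYP-D3(BJ)/def2-SVP in the gas phase. Its counterpart for the two ends is a -18.0 kcal/mol reaction energy in electronic energy between the minima at the two ends of the path at M06-2X/def2-TZVP//B3LYP-D3(BJ)/def2-SVP in the gas phase. Going from B3LYP-D3(BJ)/def2-SVP to M06-2X/def2-TZVP//B3LYP-D3(BJ)/def2-SVP, in electronic energy in the gas phase, raises the barrier, counted from the minimum at the reactant end of the path, by 8.1 kcal/mol.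

At the second of the two, the same saddle point comes out with a barrier of 62.6 kcal/mol in electronic energy above the minimum at the reactant end of the path at ωB97M-V/def2-TZVP//B3LYP-D3(BJ)/def2-SVP in the gas phase. The two ends of the step come with a -18.1 kcal/mol reaction energy in electronic energy between the minima at the two ends of the path at ωB97M-V/def2-TZVP//B3LYP-D3(BJ)/def2-SVP in the gas phase. Going from B3LYP-D3(BJ)/def2-SVP to ωB97M-V/def2-TZVP//B3LYP-D3(BJ)/def2-SVP, in electronic energy in the gas phase, raises the barrier, counted from the minimum at the reactant end of the path, by 6.8 kcal/mol.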